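`C/[C:5](C1OCCO1)=[S+:6]\[O-:7].OC[C:1]#[CH:3]`

C5-C3 and O7-C1 are the two bonds that have to be made in `C/[C:5](C1OCCO1)=[S+:6]\[O-:7].OC[C:1]#[CH:3]>>C[C@@:5]1(C2OCCO2)[S:6][O:7][C:1](CO)=[CH:3]1`. Nothing in the drawing comes apart. C5-S6 drops to a single bond, and C3-C1 drops to a double bond.

What do the two partners bring? C5 carries a methyl group and a ring of three carbons and two oxygens, and it is doubly bonded to S6. S6 bears a positive formal charge and is joined to O7, which bears a negative one. In the alkyne, C1 carries the hydroxymethyl group and C3 is the end with the hydrogen. The drawn product is a ring of five atoms: C5, S6, O7, C1 and C3, in that sequence.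

As drawn, from left to right, this step is a 1,3-dipolar cycloaddition of a sulfine (a thiocarbonyl oxide) to an alkyne. This sulfine has two forms, and this step starts from the one with the larger group on carbon across from the oxygen; its barrier and reaction energy count from that form alone.

Where does the calculation stand on this step? At the saddle point the reacting atoms form a ring of five atoms. That saddle point and the minima on both sides were optimised at B3LYP-D3(BJ)/def2-SVP, and each other level in this text is a single point on those geometries. Two questions are open. How high is the barrier at each level, and how far does each value lie from the value at the level of the geometry?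

The setting, unless another is named: electronic energy, B3LYP-D3(BJ)/def2-SVP, the gas phase, with a barrier measured from the separated molecules. On that footing the calculation arrives at a barrier of 5.3 kcal/mol above the separated molecules, in electronic energy at B3LYP-D3(BJ)/def2-SVP in the gas phase.

And the single points? The list opens with a barrier of 14.1 kcal/mol above the separated molecules, in electronic energy at B3LYP/def2-SVP//B3LYP-D3(BJ)/def2-SVP in the gas phase. Next comes a barrier of 5.2 kcal/mol above the separated molecules, in electronic energy at B3LYP-D3(BJ)/6-31G(d)//B3LYP-D3(BJ)/def2-SVP in the gas phase. Two levels remain, and one of them yields a barrier of 18.1 kcal/mol above the separated molecules, in electronic energy at ωB97M-V/def2-TZVP//B3LYP-D3(BJ)/def2-SVP in the gas phase. The other yields a barrier of 21.0 kcal/mol above the separated molecules, in electronic energy at ωB97X-D/def2-TZVP//B3LYP-D3(BJ)/def2-SVP in the gas phase.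

What do the same levels say about the two ends of the step? The level of the geometry gives a reaction energy of -66.8 kcal/mol between the separate, relaxed molecules of the two sides, in electronic energy at B3LYP-D3(BJ)/def2-SVP in the gas phase. The single points, in the same sequence, start with a reaction energy of -59.8 kcal/mol between the separate, relaxed molecules of the two sides, in electronic energy at B3LYP/def2-SVP//B3LYP-D3(BJ)/def2-SVP in the gas phase. Then stands a reaction energy of -64.7 kcal/mol between the separate, relaxed molecules of the two sides, in electronic energy at B3LYP-D3(BJ)/6-31G(d)//B3LYP-D3(BJ)/def2-SVP in the gas phase. The third entry is a reaction energy of -55.0 kcal/mol between the separate, relaxed molecules of the two sides, in electronic energy at ωB97M-V/def2-TZVP//B3LYP-D3(BJ)/def2-SVP in the gas phase. The list closes with a reaction energy of -52.2 kcal/mol between the separate, relaxed molecules of the two sides, in electronic energy at ωB97X-D/def2-TZVP//B3LYP-D3(BJ)/def2-SVP in the gas phase.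

That leaves the second question, the distance of each barrier from the one at the level of the geometry. Going from B3LYP-D3(BJ)/def2-SVP to B3LYP/def2-SVP//B3LYP-D3(BJ)/def2-SVP, in electronic energy in the gas phase, raises the barrier, counted from the separated molecules, by 8.8 kcal/mol. Going from B3LYP-D3(BJ)/def2-SVP to B3LYP-D3(BJ)/6-31G(d)//B3LYP-D3(BJ)/def2-SVP, in electronic energy in the gas phase, moves the barrier, counted from the separated molecules, by 0.1 kcal/mol: the two values count as about the same. For the third single point, going from B3LYP-D3(BJ)/def2-SVP to ωB97M-V/def2-TZVP//B3LYP-D3(BJ)/def2-SVP, in electronic energy in the gas phase, raises the barrier, counted from the separated molecules, by 12.8 kcal/mol. For the fourth, going from B3LYP-D3(BJ)/def2-SVP to ωB97X-D/def2-TZVP//B3LYP-D3(BJ)/def2-SVP, in electronic energy in the gas phase, raises the barrier, counted from the separated molecules, by 15.7 kcal/mol.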